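Bonds to make and break in `[CH2:3]=[S+:8][O-:5].C/[CH:2]=[CH:4]\c1cc(F)cc(F)c1>>C[C@@H:2]1[CH2:3][S:8][O:5][C@@H:4]1c1cc(F)cc(F)c1`: C3-C2 and O5-C4 are the two that form. C3-S8 drops to a single bond, and C2-C4 drops to a single bond as well. S8-O5 is drawn as a single bond on both sides of the arrow.

Now the partners, atom by atom. One partner is a chain of three heavy atoms: C3, a methylene end, is doubly bonded to S8, and S8 is singly bonded to O5. S8 carries the formal positive charge and O5 the formal negative charge, so the chain has no net charge.

The other partner is an alkene with two different ends. C2 bears a methyl group and one hydrogen. C4 bears one hydrogen and a phenyl ring with two fluorine atoms, each meta to the ring carbon attached to C4. The methyl group and the ring stand cis across C2-C4 as drawn.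

Which end goes to which? The drawn product answers that: the methylene end C3 ends up on C2, the carbon with the methyl group, and O5 ends up on C4, the carbon with the ring. Walking round the product ring gives C2, C3, S8, O5, C4 and back to C2, five atoms with sulfur and oxygen as neighbours. S8 and O5 carry no formal charge in the product, C3 has become a methylene group between C2 and S8, and C2 and C4 are both stereocentres.

C3-C2 and O5-C4 form in the same step, through one saddle point: there the reacting atoms form a ring of five atoms, and its shape is endo.

Each number in a solvent rests on single points at the gas-phase geometries, in electronic energy at B3LYP-D3(BJ)/def2-SVP, and is set against the gas phase; the barrier is counted from the complex of the two partners; up to 0.5 kcal/mol counts as about the same. The calculation gives this step a barrier of 16.4 kcal/mol in the gas phase. For acetonitrile, the conductor-like model lowers the barrier by 1.4 kcal/mol; SMD lowers it by 2.0 kcal/mol. For toluene, the conductor-like model lowers the barrier by 0.7 kcal/mol; SMD lowers it by 1.0 kcal/mol. In the conductor-like model the barrier comes out 0.7 kcal/mol lower in acetonitrile than in toluene. The charges are IAO charges. The labelled atoms are the methylene carbon C3, S8 and O5 of the sulfur-containing partner and the alkene carbons C2 and C4; at them C3-C2 and O5-C4 form, C3-S8 and C2-C4 drop to a single bond, and S8-O5 is drawn single throughout. At the transition state the labelled atoms bear 0.47 e less charge, signs aside, than at the reactant end of the path. Take 100 steps computed alike whose labelled atoms bear over 0.10 e less charge, signs aside, at the transition state: acetonitrile in the conductor-like model lowers the barrier in 31 of them, leaves it about the same in 35 and raises it in 34; this step is among the 31 with the lower barrier; in SMD acetonitrile lowers this step's barrier. With the geometries unchanged, a better level, ωB97M-V/def2-TZVP, gives this step a gas-phase barrier of 25.4 kcal/mol.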